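In `C#[C:8][C:4](=O)O.C=[C:3]=[C:9](C)C>>C#[C:8][C:3](=C)[C:9](C)(C)[C:4](=O)O`, C4-C8 has to break, while C9-C4 and C3-C8 have to form. What changes in this step is this: two carbon-carbon bonds form, a carbon-carbon bond breaks and a carbon-carbon double bond becomes a single bond; the class of this step holds steps that start from two molecules, taken from a public data set and computed anew, that share one pattern of such changes with it. In the steps of one class the same bonds change and the same ones share an atom; the members have at most 10 non-hydrogen atoms.

What is the one partner? The molecule `C#[C:8][C:4](=O)O` is propiolic acid, neutral as drawn. Its carbon-carbon triple bond has a hydrogen on its outer end, and C8 is the inner end of that triple bond. C4 is the carboxyl carbon, which bears a carbonyl oxygen and a hydroxyl group. C8 and C4 are directly joined, and theirs is the bond that has to break.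

What is the other partner? The molecule `C=[C:3]=[C:9](C)C` is an allene, also neutral as drawn. C3 is its central carbon, joined by one double bond to a methylene carbon and by a second double bond to C9. C9 bears two methyl groups. Neither C3 nor C9 bears a hydrogen.

Which changes link the two molecules? C4-C8 breaks, and each of its two carbons takes up a bond to the allene. C9-C4 forms at the dimethyl-substituted end, and C3-C8 forms at the central carbon. C9-C3 drops to a single bond.

Which atoms take part in the saddle point? There C3, C4, C8 and C9 form a ring of four atoms.

What is new in the product? The molecule `C#[C:8][C:3](=C)[C:9](C)(C)[C:4](=O)O` is an open chain. C9 now bears the carboxyl group beside its two methyl groups, and C3 now bears the ethynyl group.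

The two barriers told here count from the separated molecules; in this class two molecules meet at the saddle point; all at B3LYP-D3(BJ)/def2-SVP, geometries and harmonic frequencies too, as ideal gases at 298.15 K and 1 atm each. A Gibbs free energy of activation adds to the electronic barrier the changes in zero-point energy, thermal enthalpy and, times minus the temperature, entropy. In free energy the barrier of this step reads 80.1 kcal/mol, in electronic energy 68.7 kcal/mol: they differ by the correction, +11.4 kcal/mol. Two molecules become one unit at the saddle point, so free motion turns into vibration: the entropy term alone comes to +12.8 kcal/mol. 186 of this class's steps give a median correction of +13.8 kcal/mol; their middle four fifths span +12.2 kcal/mol to +15.2 kcal/mol; the step told here lies under that range. With 13.8 kcal/mol added, the electronic barrier met the barrier in free energy within 1.6 kcal/mol in at least four of five counted steps; the same serves for a further step of the class. Tried on this step: 68.7 kcal/mol and 13.8 kcal/mol add up to 82.5 kcal/mol; the calculation gives 80.1 kcal/mol: 2.4 kcal/mol off, outside the margin.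

How often such an estimate holds was counted on some computed cases of the class; for further cases it may hold less often.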